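`O=[C:5]([N:8]=[N+:7]=[N-:1])[c:4]1ccc(OC(F)(F)F)cc1`

The carbonyl carbon C5 has three neighbours as drawn: its oxygen, the azide nitrogen N8 and the ring carbon C4. The whole step, with its labelled atoms, is `O=[C:5]([N:8]=[N+:7]=[N-:1])[c:4]1ccc(OC(F)(F)F)cc1>>[N:1]#[N:7].O=[C:5]=[N:8][c:4]1ccc(OC(F)(F)F)cc1`. The step drawn here, read from left to right, is a Curtius rearrangement.

What is the reactant? It is an acyl azide, `[N-:1]=[N+:7]=[N:8][C:5](=O)[c:4]1ccc(OC(F)(F)F)cc1`. Its benzene ring carries the carbonyl azide group at C4 and a trifluoromethoxy group para to C4. The azide chain runs from N8 through N7 to N1. N8 is joined to C5 by a single bond and to N7 by a double bond, N7 carries a formal positive charge, and N1, double-bonded to N7, carries a formal negative charge.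

Which part of the molecule stands outside the change? The trifluoromethoxy group and the ring atoms other than C4 have no bond among those that change. The oxygen on C5 keeps its double bond as drawn.

Which bonds break? Two do. C4-C5 breaks, which takes the ring off the carbonyl carbon. N8-N7 breaks, which cuts the azide chain in two.

Which bond forms? One does: C4-N8 forms, and the ring is now attached through nitrogen.

What becomes of the remaining bonds? C5-N8 rises to a double bond, giving the isocyanate `O=[C:5]=[N:8][c:4]1ccc(OC(F)(F)F)cc1`, in which C5 bears two double bonds and N8 bears the ring. N7-N1, drawn double in the azide, is the triple bond of the released dinitrogen, `N#N`, and neither of its atoms bears a formal charge.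

Electronic energies in the gas phase, barriers from the reactant at its lowest located minimum; both levels on geometries from B3LYP-D3(BJ)/def2-SVP.

-4.3 kcal/mol: by so much this step's barrier moves from M06-2X/def2-TZVP, 36.4 kcal/mol, to ωB97M-V/def2-TZVP, 32.1 kcal/mol.

Among the 203 steps of its class computed alike the median move is -3.8 kcal/mol; between -4.3 kcal/mol and -3.4 kcal/mol lie eight of ten: this step lies at the lower edge of that span.

A next step of this class computed alike: its barrier at M06-2X/def2-TZVP plus the class's median, give or take 0.5 kcal/mol, is what to expect at ωB97M-V/def2-TZVP: it held in eight of ten or more of these steps.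

For this step the sum is 32.6 kcal/mol and the barrier at ωB97M-V/def2-TZVP 32.1 kcal/mol: 0.5 kcal/mol apart, within the allowance.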